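`CC[N+:5](=[CH2:4])[O-:9].COCC[C:3]#[CH:1]>>CC[N:5]1[CH2:4][CH:1]=[C:3](CCOC)[O:9]1`

`CC[N+:5](=[CH2:4])[O-:9].c1cc(C[C:3]#[CH:1])co1>>CC[N:5]1[CH2:4][CH:1]=[C:3](Cc2ccoc2)[O:9]1`

Taken from left to right as drawn, the one reaction is a 1,3-dipolar cycloaddition of a nitrone to an alkyne and so is the other.

The single change between the two structures lies in the alkyne: the methoxymethyl member carries a methoxymethyl group where the 3-furyl member carries a 3-furyl group. On the left-hand side of each reaction stand two separate molecules. One is the nitrone, in which N5 bears an ethyl group and the oxygen O9 and is joined by a double bond to the methylene carbon C4. The other is a terminal alkyne, in which C1 bears a hydrogen and C3 bears the side chain. On the right-hand side stands one molecule with a ring of five atoms, in the sequence N5, C4, C1, C3, O9. For both reactions, two bonds form, C4-C1 and O9-C3, and these close the ring. C4-N5 drops to a single bond. C1-C3, a triple bond on the left-hand side, is a double bond on the right-hand side. The positive charge on N5 and the negative charge on O9 are gone. The changed group is bonded to a methylene carbon, and that carbon is bonded to C3 on both sides, so the group stands one carbon away from C3.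

Gas phase and electronic energy are common to the four reaction energies; the structures of reactants and products were optimised once, at B3LYP-D3(BJ)/def2-SVP, and both levels use them; lower means more negative or less positive, and a lower member is named only where the two differ by more than 1.0 kcal/mol; right-hand side less left-hand side, taken between the separate, relaxed molecules of the two sides: that is either member's reaction energy. For the reaction energy at M06-2X/def2-TZVP the calculation returns -48.4 kcal/mol for the methoxymethyl member and -50.0 kcal/mol for the 3-furyl member; the two differ by 1.6 kcal/mol, with the 3-furyl member the lower. The methoxymethyl member's reaction energy at ωB97M-V/def2-TZVP amounts to -50.9 kcal/mol, the 3-furyl member's to -52.4 kcal/mol: a difference of 1.5 kcal/mol, and the 3-furyl member lies lower. The difference, the 3-furyl member's reaction energy less the methoxymethyl member's, is itself a reaction energy: that of a formal exchange, the 3-furyl member's reaction run forwards and the methoxymethyl member's run backwards. On going from M06-2X/def2-TZVP to ωB97M-V/def2-TZVP the reaction energy of the methoxymethyl member shifts by -2.5 kcal/mol, the one of the 3-furyl member by -2.4 kcal/mol; with its sign, the difference is -1.6 kcal/mol before and -1.5 kcal/mol after the change, 0.1 kcal/mol apart. For 293 pairs from 297 reactions of the class, the median sizes are 2.7 kcal/mol for the shift of a reaction energy and 0.3 kcal/mol for the change of a difference; in eight pairs out of ten the change stays at 0.6 kcal/mol or less; 196 pairs can be ranked at M06-2X/def2-TZVP, and at ωB97M-V/def2-TZVP the ranking is unchanged in 183, reversed in none and lost, as too close, in 13; this pair was itself counted. In the case of one more pair from this class, no correction is applied: the difference at M06-2X/def2-TZVP is taken over at ωB97M-V/def2-TZVP, and eight times out of ten that misses by 0.6 kcal/mol or less; in 183 of the 196 ranked pairs the lower member stays the same; one reaction energy alone shifts by 2.7 kcal/mol in the median, at least double the 0.3 kcal/mol of a difference; whether either level is right in itself, these counts do not say. This pair: a change of 0.1 kcal/mol in the difference, within the 0.6 kcal/mol that covers eight pairs in ten; the ranking is the same both times: the 3-furyl member lies lower at M06-2X/def2-TZVP and at ωB97M-V/def2-TZVP.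

How often such an estimate holds was counted on some computed cases of the class; for further cases it may hold less often.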